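Which bonds have to be made and which broken in `CC(=O)[C:2]1=[CH:8][CH:4]=[CH:1][S:5][C:7]1(C)C>>CC(=O)[C:2](/[CH:8]=[CH:4]\[CH:1]=[S:5])=[C:7](C)C`, with S5-C7 among them?

The step drawn here, read from left to right, is a six-electron ring opening of a 2H-thiopyran, in which the bond from sulfur to the saturated ring carbon breaks, to an open-chain thiocarbonyl compound with a cis middle double bond.

S5-C7 is the one bond that breaks. No two atoms that stand apart in the reactant are joined in the product, and the remaining changes lie between atoms already bonded to each other.

What is each molecule? On the left stands a single ring of six atoms, one of them sulfur, with two carbon-carbon double bonds inside the ring. On the right, the same atoms form an open chain with sulfur at its end.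

Which double bonds are gone, and which are new? C2-C8 drops to a single bond, and C4-C1 drops to a single bond. S5-C1 rises to a double bond, which is the thiocarbonyl group of the product. C7-C2 rises to a double bond as well. C8-C4 rises to a double bond too, and this is the cis middle double bond of the chain.

What sits at the reacting atoms? C7 carries two methyl groups, and C2 carries an acetyl group. C1, C4 and C8 each carry one hydrogen. S5 carries no substituent on either side.

Energies, geometries and harmonic frequencies alike come from B3LYP-D3(BJ)/def2-SVP, gas phase; both reaction energies are taken between the reactant and the product, each at its lowest located minimum, the reactant side's energy being taken off the product side's; in this class one molecule becomes another. This step has an electronic reaction energy of 18.7 kcal/mol; with zero-point energy it stands at 17.4 kcal/mol: a correction of -1.3 kcal/mol. Zero-point energy is what vibrations hold even at absolute zero; the number of molecules stays the same, so no free motion is traded for vibration: the correction comes from vibrations that have grown stiffer or softer. Whatever the class, over 14,077 computed steps in which one molecule becomes another, the largest with 26 non-hydrogen atoms, the corrections centre on a median of 0.0 kcal/mol, with four in five between -0.9 kcal/mol and +1.8 kcal/mol; a step of an unknown class can go by its electronic reaction energy alone, give or take 1.8 kcal/mol. Within the class, over 290 counted steps, the correction has its median at -1.0 kcal/mol; -1.2 kcal/mol to -0.8 kcal/mol holds four of five; this step's own correction lies under that range. To estimate the reaction energy with zero-point energy of a further step of this class, take 1.0 kcal/mol off its electronic reaction energy and allow 0.2 kcal/mol, as far as that range reaches from the median; what the margin covers is the correction's spread, not the error of a reaction energy. On this step the coarser rule adds nothing: 18.7 kcal/mol against 17.4 kcal/mol computed, 1.3 kcal/mol apart, inside the coarser rule's margin of 1.8 kcal/mol. The class's rule on this step: 18.7 kcal/mol less 1.0 kcal/mol gives 17.7 kcal/mol, 0.3 kcal/mol from the computed 17.4 kcal/mol, outside the class's margin of 0.2 kcal/mol; the nearer estimate is the class's.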